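How high is the barrier of the step that turns `CC(C)O[C@H:5](C)[C:8](=O)[N:6]=[N+:3]=[N-:2]` into `CC(C)O[C@H](C)N=C=O` and dinitrogen, and what exactly does that number mean?

C5 carries a hydrogen, a methyl group and an isopropoxy group bound through oxygen, and it is joined to the carbonyl carbon C8. C8 also bears the azide chain N6, N3, N2. In this step the C5-N6 bond forms, while the C5-C8 and N6-N3 bonds break, which leaves N3 and N2 as dinitrogen.

The forecaster reasoned that C5 would take on partial positive character while bridging C8 and N6. The forecaster argued that the isopropoxy oxygen should donate electrons to C5 and that this should stabilise the transition state. It concluded that the barrier should lie below that of a plain alkyl shift. The forecaster expected the new triple bond between N3 and N2 to release a great deal of energy. The forecaster judged that the isocyanate unit should also be a gain over a weakly bound acyl azide. One would then expect a strongly exothermic step.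

An energy needs a convention first. Barriers are counted from the reactant at its lowest located minimum; unless something else is named they are given in electronic energy, in the gas phase, at ωB97M-V/def2-TZVP//B3LYP-D3(BJ)/def2-SVP. For the saddle point of this step the calculation arrives at a 27.4 kcal/mol barrier in electronic energy above the reactant at its lowest located minimum at ωB97M-V/def2-TZVP//B3LYP-D3(BJ)/def2-SVP in the gas phase. The blind forecast of 27.0 kcal/mol for the barrier in electronic energy above the reactant at its lowest located minimum at ωB97M-V/def2-TZVP//B3LYP-D3(BJ)/def2-SVP in the gas phase was 0.4 kcal/mol too low, which counts as a hit. For the whole step the computed value is a reaction energy of -58.8 kcal/mol in electronic energy between the separate, relaxed molecules of the two sides at ωB97M-V/def2-TZVP//B3LYP-D3(BJ)/def2-SVP in the gas phase. The blind forecast of -42.0 kcal/mol for the reaction energy in electronic energy between the separate, relaxed molecules of the two sides at ωB97M-V/def2-TZVP//B3LYP-D3(BJ)/def2-SVP in the gas phase was 16.8 kcal/mol too high.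

Now the kind of energy, taken in turn from the bare electronic value. With zero-point energy the saddle point shows a 24.7 kcal/mol barrier in electronic energy with zero-point energy above the reactant at its lowest located minimum at ωB97M-V/def2-TZVP//B3LYP-D3(BJ)/def2-SVP in the gas phase. The enthalpy of activation is the heat content of the saddle point minus that of the reactant, which means the electronic difference plus the zero-point and thermal terms. Computed in that kind of energy, the step has a 25.1 kcal/mol barrier in enthalpy above the reactant at its lowest located minimum at ωB97M-V/def2-TZVP//B3LYP-D3(BJ)/def2-SVP in the gas phase. Going from electronic energy to enthalpy at B3LYP-D3(BJ)/def2-SVP in the gas phase lowers the barrier, counted from the reactant at its lowest located minimum, by 2.3 kcal/mol. The free energy brings a 24.3 kcal/mol barrier in free energy (harmonic, 1 atm) above the reactant at its lowest located minimum at ωB97M-V/def2-TZVP//B3LYP-D3(BJ)/def2-SVP in the gas phase. Going from electronic energy to free energy (harmonic, 1 atm) at B3LYP-D3(BJ)/def2-SVP in the gas phase lowers the barrier, counted from the reactant at its lowest located minimum, by 3.1 kcal/mol. Two further settings remain, the low modes and the standard state. With the low modes treated after Grimme the figure is a 24.3 kcal/mol barrier in free energy (low modes after Grimme, 1 atm) above the reactant at its lowest located minimum at ωB97M-V/def2-TZVP//B3LYP-D3(BJ)/def2-SVP in the gas phase. Another standard state gives a 24.3 kcal/mol barrier in free energy (harmonic, 1 M) above the reactant at its lowest located minimum at ωB97M-V/def2-TZVP//B3LYP-D3(BJ)/def2-SVP in the gas phase, and both settings at once give a 24.3 kcal/mol barrier in free energy (low modes after Grimme, 1 M) above the reactant at its lowest located minimum at ωB97M-V/def2-TZVP//B3LYP-D3(BJ)/def2-SVP in the gas phase.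

One question remains: from where does the count start? The path itself offers a second zero, and that count yields a 27.3 kcal/mol barrier in electronic energy above the minimum at the reactant end of the path at ωB97M-V/def2-TZVP//B3LYP-D3(BJ)/def2-SVP in the gas phase.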